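Which bonds change between which atoms in the step below, and what barrier do two calculations on one set of geometries give for it?

The sulfine `C/[CH:7]=[S+:4]/[O-:5]` carries a methyl group and one hydrogen on C7. C7 is joined by a double bond to S4, which bears the formal positive charge and holds O5, which bears the formal negative charge. The alkyne `CC[C:2]#[C:9]C(=O)OC` has an ethyl group on C2 and a methyl ester group on C9, with the carbonyl carbon of the ester bonded directly to C9. Neither alkyne carbon bears a hydrogen.

The step is written `C/[CH:7]=[S+:4]/[O-:5].CC[C:2]#[C:9]C(=O)OC>>CC[C:2]1=[C:9](C(=O)OC)[C@H:7](C)[S:4][O:5]1`.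

As drawn, from left to right, this step is a 1,3-dipolar cycloaddition of a sulfine (a thiocarbonyl oxide) to an alkyne.

Two bonds form. C7-C9 joins the sulfine carbon to the alkyne carbon that bears the ester group, and O5-C2 joins the sulfine oxygen to the alkyne carbon that bears the ethyl group. C7 and O5 are the two ends of the chain C7, S4, O5, and S4 in the middle takes on no new partner. C7-S4 drops to a single bond, and C9-C2, the triple bond of the alkyne, drops to a double bond.

The product `CC[C:2]1=[C:9](C(=O)OC)[C@H:7](C)[S:4][O:5]1` has a new five-membered ring that holds S4 and O5 side by side, with the C9-C2 double bond inside it. C2 now bears the ethyl group and O5, and C9 bears the ester group and C7. C7, bonded to hydrogen, methyl, S4 and C9, is a stereocentre, drawn in one configuration, and the formal charges on S4 and O5 are gone.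

Gas phase, electronic energies, barriers from the separated molecules; the geometries come from B3LYP-D3(BJ)/def2-SVP. This step's barrier reads 16.2 kcal/mol at M06-2X/def2-TZVP and 15.5 kcal/mol at ωB97M-V/def2-TZVP, a move by -0.7 kcal/mol. Eight of ten of the 511 steps of its class computed alike show a move between -1.1 kcal/mol and +0.2 kcal/mol, with a median of -0.5 kcal/mol: this step lies inside that span. A small median move, -0.5 kcal/mol: on a next step of this class computed alike allow for 0.7 kcal/mol around the barrier at M06-2X/def2-TZVP with the median added: so near the sum came to the barrier at ωB97M-V/def2-TZVP in eight of ten or more of these steps. For this step the sum is 15.7 kcal/mol and the barrier at ωB97M-V/def2-TZVP 15.5 kcal/mol: 0.2 kcal/mol apart, within the allowance.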